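I start with the drawn structure, `C[N:8]([CH2:9][CH:7]=[CH2:2])[C:4](C#N)=[CH2:6]`. N8 carries a methyl group, the allyl chain through C9, and the vinyl carbon C4. C4 bears a cyano group and is double-bonded to the methylene C6. The allyl chain runs from C9 through C7 to the terminal C2.

Now the product, `C/[N:8]=[C:4](/C#N)[CH2:6][CH2:2][CH:7]=[CH2:9]`. C6-C2 forms. N8-C9 breaks. C4-N8 rises to a double bond, and C9-C7 rises to a double bond. C6-C4 drops to a single bond, and C7-C2 drops to a single bond. At the transition state the reacting atoms form a ring of six atoms, a chair.

What would one say without a computer? The forecaster reasoned that the cyano group on C4 should stabilise the transition state. It reasoned that the same group also stabilises the starting material through conjugation with the nitrogen lone pair, which should cancel part of that help, but that premise is mistaken: the lone pair delocalises onto C6, not into the cyano group on C4. The forecaster thought the methyl group on N8 a spectator. For the reaction energy, the forecaster judged a carbon-nitrogen double bond next to the cyano group the better arrangement. It reasoned that swapping a carbon-nitrogen single bond for a carbon-carbon single bond should be roughly neutral. The step was therefore expected to release energy, damped by the supposedly stabilised reactant.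

I need a convention before any energy: the level is ωB97M-V/def2-TZVP//B3LYP-D3(BJ)/def2-SVP in the gas phase and the energies are given in electronic energy, unless something else is named; a barrier is counted from the reactant at its lowest located minimum.

For the climb to the chair I take a barrier in electronic energy above the reactant at its lowest located minimum at ωB97M-V/def2-TZVP//B3LYP-D3(BJ)/def2-SVP in the gas phase that comes to 37.9 kcal/mol. On the height of that climb, the blind forecast of 29.0 kcal/mol for the barrier in electronic energy above the reactant at its lowest located minimum at ωB97M-V/def2-TZVP//B3LYP-D3(BJ)/def2-SVP in the gas phase came out 8.9 kcal/mol too low.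

The starting point can be another one. Counting along the path itself, I find a barrier in electronic energy above the minimum at the reactant end of the path at ωB97M-V/def2-TZVP//B3LYP-D3(BJ)/def2-SVP in the gas phase that comes to 37.5 kcal/mol.

Next I change the level and leave the geometries alone. Keeping the structures of the saddle point and of the minima on both sides as B3LYP-D3(BJ)/def2-SVP gave them, the barrier in electronic energy above the reactant at its lowest located minimum in the gas phase is 35.2 kcal/mol at B3LYP-D3(BJ)/def2-SVP, 33.7 kcal/mol at B3LYP-D3(BJ)/def2-TZVP, 34.7 kcal/mol at PBE0-D3(BJ)/def2-TZVP, 38.6 kcal/mol at ωB97X-D/6-311+G(d,p) and 37.9 kcal/mol at ωB97M-V/def2-TZVP. Against the geometry's own level, going from B3LYP-D3(BJ)/def2-SVP to B3LYP-D3(BJ)/def2-TZVP//B3LYP-D3(BJ)/def2-SVP, in electronic energy in the gas phase, lowers the barrier, counted from the reactant at its lowest located minimum, by 1.5 kcal/mol. Changing the functional as well, going from B3LYP-D3(BJ)/def2-SVP to PBE0-D3(BJ)/def2-TZVP//B3LYP-D3(BJ)/def2-SVP, in electronic energy in the gas phase, moves the barrier, counted from the reactant at its lowest located minimum, by 0.5 kcal/mol, which counts as about the same. With the range-separated functional, going from B3LYP-D3(BJ)/def2-SVP to ωB97X-D/6-311+G(d,p)//B3LYP-D3(BJ)/def2-SVP, in electronic energy in the gas phase, raises the barrier, counted from the reactant at its lowest located minimum, by 3.4 kcal/mol.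

The two ends remain. Across the step the calculation gives a reaction energy in electronic energy between the separate, relaxed molecules of the two sides at ωB97M-V/def2-TZVP//B3LYP-D3(BJ)/def2-SVP in the gas phase that comes to -4.8 kcal/mol. The blind forecast of -12.0 kcal/mol for the reaction energy in electronic energy between the separate, relaxed molecules of the two sides at ωB97M-V/def2-TZVP//B3LYP-D3(BJ)/def2-SVP in the gas phase came out 7.2 kcal/mol too low.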